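What is the barrier of the step `C/[N+:7]([CH2-:8])=[CH:5]\[C:3](C)=O.CC(C)[C:1]#[CH:2]>>CC(C)[C:1]1=[CH:2][C@@H:5]([C:3](C)=O)[N:7](C)[CH2:8]1` at each level of theory on one set of structures, and how far does it differ from level to level?

Two bonds have to be made, C5-C2 and C8-C1. In `[CH2-:8]/[N+:7](C)=[CH:5]/[C:3](C)=O`, C5 and C8 are both joined to N7, which carries the formal positive charge, while C8 carries the formal negative charge. C5 also bears the acetyl group, whose carbonyl carbon is C3, and N7 bears a methyl group. In `[CH:2]#[C:1]C(C)C`, C1 and C2 are the two alkyne carbons, and C1 bears the isopropyl group. The new bonds link C5 to C2 and C8 to C1, so a five-membered ring of C1, C2, C5, N7 and C8 closes. C2-C1 drops to a double bond, and C5-N7 drops to a single bond. As drawn, from left to right, this step is a 1,3-dipolar cycloaddition of an azomethine ylide to an alkyne.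

The saddle point and the minima on both sides were optimised at B3LYP-D3(BJ)/def2-SVP, and every other level is a single point on those geometries. What barrier does each of these levels give? What reaction energy? How far does each barrier stand from the value at the geometry's own level?

What follows is electronic energy at B3LYP-D3(BJ)/def2-SVP in the gas phase, with each barrier counted from the separated molecules, wherever nothing else is named. Counted this way, the step has a 2.9 kcal/mol barrier at B3LYP-D3(BJ)/def2-SVP in the gas phase, in electronic energy, above the separated molecules. The next level yields a 1.6 kcal/mol barrier at PBE0-D3(BJ)/def2-SVP//B3LYP-D3(BJ)/def2-SVP in the gas phase, in electronic energy, above the separated molecules and also a 7.9 kcal/mol barrier at PBE0-D3(BJ)/def2-SVP//B3LYP-D3(BJ)/def2-SVP in the gas phase, in electronic energy, above the complex of the two partners. Keep basis-set superposition in mind: with a double-zeta basis, partners that sit close use each other's basis functions, so the complex and the saddle point both come out a few kcal/mol too low relative to the separated molecules.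

The basis set changes next. That change gives a 3.8 kcal/mol barrier at PBE0-D3(BJ)/def2-TZVP//B3LYP-D3(BJ)/def2-SVP in the gas phase, in electronic energy, above the separated molecules. Two levels remain, and they give a 4.5 kcal/mol barrier at ωB97X-D/def2-SVP//B3LYP-D3(BJ)/def2-SVP in the gas phase, in electronic energy, above the separated molecules and a 6.0 kcal/mol barrier at ωB97X-D/6-311+G(d,p)//B3LYP-D3(BJ)/def2-SVP in the gas phase, in electronic energy, above the separated molecules.

Now the reaction energies. The calculation has a -70.6 kcal/mol reaction energy at B3LYP-D3(BJ)/def2-SVP in the gas phase, in electronic energy, between the separate, relaxed molecules of the two sides. Beside it stand a -80.8 kcal/mol reaction energy at PBE0-D3(BJ)/def2-SVP//B3LYP-D3(BJ)/def2-SVP in the gas phase, in electronic energy, between the separate, relaxed molecules of the two sides and a -74.9 kcal/mol reaction energy at PBE0-D3(BJ)/def2-TZVP//B3LYP-D3(BJ)/def2-SVP in the gas phase, in electronic energy, between the separate, relaxed molecules of the two sides. The remaining pair of levels yields a -80.5 kcal/mol reaction energy at ωB97X-D/def2-SVP//B3LYP-D3(BJ)/def2-SVP in the gas phase, in electronic energy, between the separate, relaxed molecules of the two sides and a -75.4 kcal/mol reaction energy at ωB97X-D/6-311+G(d,p)//B3LYP-D3(BJ)/def2-SVP in the gas phase, in electronic energy, between the separate, relaxed molecules of the two sides.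

Each of the four other levels now stands against the barrier at the geometry's own level. With the basis set unchanged, going from B3LYP-D3(BJ)/def2-SVP to PBE0-D3(BJ)/def2-SVP//B3LYP-D3(BJ)/def2-SVP, in electronic energy in the gas phase, lowers the barrier, counted from the separated molecules, by 1.3 kcal/mol. With both parts of the level changed, going from B3LYP-D3(BJ)/def2-SVP to PBE0-D3(BJ)/def2-TZVP//B3LYP-D3(BJ)/def2-SVP, in electronic energy in the gas phase, moves the barrier, counted from the separated molecules, by 0.9 kcal/mol: the two values count as about the same. Again with the basis set unchanged, going from B3LYP-D3(BJ)/def2-SVP to ωB97X-D/def2-SVP//B3LYP-D3(BJ)/def2-SVP, in electronic energy in the gas phase, raises the barrier, counted from the separated molecules, by 1.6 kcal/mol. With both parts changed once more, going from B3LYP-D3(BJ)/def2-SVP to ωB97X-D/6-311+G(d,p)//B3LYP-D3(BJ)/def2-SVP, in electronic energy in the gas phase, raises the barrier, counted from the separated molecules, by 3.1 kcal/mol.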